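The groups on the reacting atoms can be read from `C=CC[N+:1](=[CH2:9])[O-:7].CC(=O)N[C:3](C)=[CH2:2]>>C=CC[N:1]1[CH2:9][CH2:2][C@@:3](C)(NC(C)=O)[O:7]1`. N1 carries an allyl group, O7 and a double bond to the methylene end C9. In the other partner, C2 is a methylene end, and its alkene neighbour C3 carries a methyl group and the nitrogen of an acetamide group. Two bonds form, C9-C2 and O7-C3. C9-N1 drops to a single bond, and so does C2-C3. The ring of the drawn product holds five atoms: N1, C9, C2, C3 and O7.

As drawn, from left to right, this step is a 1,3-dipolar cycloaddition of a nitrone to an alkene.

The forecaster reasoned that the nitrogen on C3 would push electron density onto C2. It reasoned that C2 would then attack the electrophilic C9. The forecaster judged this pairing well matched, and it expected the match to lower the barrier. The quaternary centre forming at C3 should raise the barrier again. Two pi bonds giving way to two sigma bonds should make the step downhill. The forecaster expected the lost conjugation between the nitrogen and the alkene to temper that gain, and it expected the quaternary carbon at C3 to do the same.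

The first question is how high the saddle point stands. Unless the sentence names something else, read every energy as electronic energy at ωB97M-V/def2-TZVP on geometries from B3LYP-D3(BJ)/def2-SVP in the gas phase and every barrier as measured from the complex of the two partners. The transition state computed for this step is the endo one. Endo and exo go by the alkene's methyl group here, and not by its amide group. For this step the calculation finds a 19.9 kcal/mol barrier in electronic energy above the complex of the two partners at ωB97M-V/def2-TZVP//B3LYP-D3(BJ)/def2-SVP in the gas phase. The blind forecast of 16.0 kcal/mol for the barrier in electronic energy above the complex of the two partners at ωB97M-V/def2-TZVP//B3LYP-D3(BJ)/def2-SVP in the gas phase came out 3.9 kcal/mol too low.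

That figure is one of several for the same saddle point. Zero-point energy enters next, with a 20.3 kcal/mol barrier in electronic energy with zero-point energy above the complex of the two partners at ωB97M-V/def2-TZVP//B3LYP-D3(BJ)/def2-SVP in the gas phase. The barrier, counted from the complex of the two partners, moves by 0.4 kcal/mol when electronic energy with zero-point energy takes the place of electronic energy at B3LYP-D3(BJ)/def2-SVP in the gas phase: the two values count as about the same.

The enthalpy of activation is the difference in enthalpy between the saddle point and the minimum from which the step starts, with the thermal terms included. For this saddle point that quantity is a 19.3 kcal/mol barrier in enthalpy above the complex of the two partners at ωB97M-V/def2-TZVP//B3LYP-D3(BJ)/def2-SVP in the gas phase. The barrier, counted from the complex of the two partners, moves by 0.6 kcal/mol when enthalpy takes the place of electronic energy at B3LYP-D3(BJ)/def2-SVP in the gas phase: the two values count as about the same.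

Free energy comes next, as a 22.2 kcal/mol barrier in free energy (harmonic, 1 atm) above the complex of the two partners at ωB97M-V/def2-TZVP//B3LYP-D3(BJ)/def2-SVP in the gas phase. The barrier, counted from the complex of the two partners, rises by 2.3 kcal/mol when free energy (harmonic, 1 atm) takes the place of electronic energy at B3LYP-D3(BJ)/def2-SVP in the gas phase. The treatment of the low modes yields a 21.7 kcal/mol barrier in free energy (low modes after Grimme, 1 atm) above the complex of the two partners at ωB97M-V/def2-TZVP//B3LYP-D3(BJ)/def2-SVP in the gas phase. The barrier, counted from the complex of the two partners, rises by 1.8 kcal/mol when free energy (low modes after Grimme, 1 atm) takes the place of electronic energy at B3LYP-D3(BJ)/def2-SVP in the gas phase. The standard state is the last setting to vary, and the harmonic treatment there yields a 22.2 kcal/mol barrier in free energy (harmonic, 1 M) above the complex of the two partners at ωB97M-V/def2-TZVP//B3LYP-D3(BJ)/def2-SVP in the gas phase. With the low modes treated as before, the entry is a 21.7 kcal/mol barrier in free energy (low modes after Grimme, 1 M) above the complex of the two partners at ωB97M-V/def2-TZVP//B3LYP-D3(BJ)/def2-SVP in the gas phase.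

The remaining variable is the level of theory, with the structures kept fixed. One set of structures, the saddle point and the minima on both sides as optimised at B3LYP-D3(BJ)/def2-SVP, gives a barrier in electronic energy above the complex of the two partners in the gas phase of 16.4 kcal/mol at B3LYP-D3(BJ)/def2-SVP, 15.5 kcal/mol at B3LYP-D3(BJ)/6-31G(d), 16.1 kcal/mol at PBE0-D3(BJ)/def2-TZVP, 18.3 kcal/mol at ωB97X-D/def2-SVP and 19.9 kcal/mol at ωB97M-V/def2-TZVP. Each entry can then be set beside the level that supplied the geometries. Set against B3LYP-D3(BJ)/def2-SVP, B3LYP-D3(BJ)/6-31G(d)//B3LYP-D3(BJ)/def2-SVP moves the barrier, counted from the complex of the two partners, by 0.9 kcal/mol: the two values count as about the same; both barriers are in electronic energy in the gas phase. Set against B3LYP-D3(BJ)/def2-SVP, PBE0-D3(BJ)/def2-TZVP//B3LYP-D3(BJ)/def2-SVP moves the barrier, counted from the complex of the two partners, by 0.3 kcal/mol: the two values count as about the same; both barriers are in electronic energy in the gas phase. Set against B3LYP-D3(BJ)/def2-SVP, ωB97X-D/def2-SVP//B3LYP-D3(BJ)/def2-SVP raises the barrier, counted from the complex of the two partners, by 1.9 kcal/mol; both barriers are in electronic energy in the gas phase.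

What remains is where the step leads. The path shows a reaction energy of -19.5 kcal/mol in electronic energy between the minima at the two ends of the path at B3LYP-D3(BJ)/def2-SVP in the gas phase. The step ends with a reaction energy of -25.9 kcal/mol in electronic energy between the minima at the two ends of the path at ωB97M-V/def2-TZVP//B3LYP-D3(BJ)/def2-SVP in the gas phase. The blind forecast of -24.0 kcal/mol for the reaction energy in electronic energy between the minima at the two ends of the path at ωB97M-V/def2-TZVP//B3LYP-D3(BJ)/def2-SVP in the gas phase came out 1.9 kcal/mol too high, which counts as a hit.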